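`C/[CH:9]=[O+:8]\[N:6]=C(/N)[O-].C[CH3:7]`

The forecaster thought first of an insertion: the carbon-hydrogen bond of an alkane would add across the three-atom unit C9, O8, N6.

I set the structures side by side myself. The reactants are `C/[CH:9]=[O+:8]\[N:6]=C(/N)[O-]` and ethane, `C[CH3:7]`. The product is one molecule, `C[CH:9]([O:8][NH:6]C(N)=O)[CH2:7]C`. O8 carries a formal positive charge in the reactant and is drawn doubly bonded to C9. N6 sits on the other side of O8. Three bonds are at stake. N6-H7 forms. C9-C7 forms. C7-H7 breaks. In the drawing C9-O8 drops to a single bond, as does the double bond from N6 to its carbon, and that carbon's bond to the anionic oxygen rises to a double bond. The reacting atoms H7, C7, C9, O8 and N6 make a ring of five at the saddle point.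

Now the forecaster's reasoning. It reasoned that C9 would be the electrophilic terminus and that N6 would be the nucleophilic one. The forecaster argued that the alkane bond to hydrogen is strong and unpolarised, so the hydrogen transfer should be the costly part. It thought that the methyl group on C9 would blunt the electrophilic terminus. It mistakenly thought that the amino group would spread the negative charge (that group is a π donor, and the charge is shared by N6 and the anionic oxygen), and on that premise it held that both effects should work against attack. A barrier above that of a cycloaddition to an alkene was therefore expected.

On geometry, the forecaster reasoned that a strong bond to hydrogen should be markedly stretched at the transition state. It expected the new carbon-carbon contact to be still long there. On position, the forecaster judged that the release of energy would pull the geometry toward the reactants, and that the demanding hydrogen transfer would push it back. Its guess was a central transition state.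

I turn to the calculation, geometry before energy. The saddle point shows 1.46 Å for N6-H7 and 2.23 Å for C9-C7 and 1.27 Å for C7-H7 at the transition state.

I want bond orders next, and I fix their meaning: the bond orders are of Wiberg's kind, in the IAO basis and the charges are IAO charges, at B3LYP-D3(BJ)/def2-SVP on the data set's geometries. The calculation gives a C7-H7 bond order of 0.54 at the transition state. On the two forming bonds: the bond order of N6-H7 at the transition state, 0.33, and that of C9-C7, 0.36, are about the same. For the carbon-oxygen bond of the ring it gives a C9-O8 bond order of 1.28 at the transition state. On how far each has come: N6-H7 has made 38% of its change in bond order, and C9-C7 has made 36% of its change in bond order. For the breaking bond, C7-H7 has made 44% of its change in bond order. On the whole set: on average the three forming and breaking bonds stand at 39% of their change in bond order. The calculation also gives a synchronicity of 0.94 at the transition state.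

The charges along the ring come next. I find C9 with a charge of 0.21 e at the transition state and C7 with a charge of -0.39 e. Beside them stand H7 with a charge of 0.21 e and N6 with a charge of -0.28 e.

Now I need energies, so I state the convention: unless something else is named, an energy here is an electronic energy at B3LYP-D3/TZVP in the gas phase, and a barrier is counted from the separate reactants, each as the data set optimised it on its own. The saddle point and the energies, at B3LYP-D3/TZVP, come from the RGD1 data set, which assigned the saddle point to this reaction with a trained classifier and reports no path followed from it at a DFT level; ours, on the data set's geometries, are the bond orders and charges, at B3LYP-D3(BJ)/def2-SVP. The calculation gives a barrier in electronic energy at B3LYP-D3/TZVP in the gas phase (above the separate reactants, each as the data set optimised it on its own) that comes to 33.2 kcal/mol. For the two sides it gives a reaction energy of -51.4 kcal/mol in electronic energy at B3LYP-D3/TZVP in the gas phase (between the molecules of the two sides, each as the data set optimised it on its own). For the way back it gives an 84.6 kcal/mol reverse barrier in electronic energy at B3LYP-D3/TZVP in the gas phase (above the product as the data set optimised it on its own).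

I go through the verdicts item by item. On the carbon-carbon distance: the blind forecast of 2.20 Å for C9-C7 at the transition state came out 0.03 Å too short, which counts as a hit. On the breaking bond to hydrogen: the forecast of 1.35 Å for C7-H7 came out 0.08 Å too long, which counts as a hit. On the position of the saddle point: the blind forecast that the transition state would be central does not hold: this is an early transition state. On the height: the blind forecast of 45.0 kcal/mol for the barrier in electronic energy at B3LYP-D3/TZVP in the gas phase (above the separate reactants, each as the data set optimised it on its own) came out 11.8 kcal/mol too high.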